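`c1ccc([N+:7](=[CH2:6])[O-:3])cc1.CN(C)[CH:2]=[CH2:5]`

Notes on one step, for later. Start with the ring of atoms in which the bonds change: C2, C6, N7, O3 and C5, five atoms in all. The reaction as drawn: `c1ccc([N+:7](=[CH2:6])[O-:3])cc1.CN(C)[CH:2]=[CH2:5]>>CN(C)[C@@H:2]1[CH2:6][N:7](c2ccccc2)[O:3][CH2:5]1`. As drawn, from left to right, this step is a 1,3-dipolar cycloaddition of a nitrone to an alkene.

Read the partners off the structures. On the nitrone, C6 is a methylene end, doubly bonded to N7. N7 carries a formal positive charge and the phenyl ring, and O3, singly bonded to N7, carries the formal negative charge. On the alkene, C2 bears the dimethylamino group and is doubly bonded to C5, the other methylene end. In the drawn ring no formal charges remain: N7 is a neutral nitrogen with the phenyl ring still on it, and C2 keeps the dimethylamino group.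

Two bonds form: C6-C2 closes one side of the ring, and O3-C5 closes the other. C6-N7 drops to a single bond. C2-C5 drops to a single bond. In the drawn ring C6 is joined to N7 and C2, and C5 is joined to C2 and O3. The transition state in this calculation is endo, with the dimethylamino group as the reference group.

Conventions for all that comes: the level is B3LYP-D3(BJ)/def2-SVP in the gas phase, the energies are given in electronic energy and a barrier is counted from the complex of the two partners, unless something else is named. Bond orders are Wiberg bond orders in the IAO basis.

Take C6-C2 and O3-C5 at a point on the way up. 26% into the stretch of the path in which the bonds change, the electronic energy at B3LYP-D3(BJ)/def2-SVP in the gas phase stands at 14.8 kcal/mol above the complex of the two partners; C6-C2 is 2.42 Å long (bond order 0.15), O3-C5 is 2.36 Å long (0.13).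

Where does the transition state lie? The transition state is reached at 50% of the stretch of the path in which the bonds change. How long are C6-C2 and O3-C5 there? 50% into the stretch of the path in which the bonds change, the electronic energy at B3LYP-D3(BJ)/def2-SVP in the gas phase stands at 20.0 kcal/mol above the complex of the two partners; C6-C2 is 2.13 Å long (bond order 0.42), O3-C5 is 2.10 Å long (0.37).

How high is the transition state? The climb comes out as a barrier of 20.0 kcal/mol in electronic energy above the complex of the two partners at B3LYP-D3(BJ)/def2-SVP in the gas phase. Beside it stands a barrier of 23.6 kcal/mol in electronic energy above the complex of the two partners at ωB97M-V/def2-TZVP//B3LYP-D3(BJ)/def2-SVP in the gas phase.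

Is this transition state early, central or late? Early or late is judged here by the bond orders: on average the two forming bonds have come 40% of their way at the transition state (early under 40%, late over 60%), which makes it central; the place on the way, in per cent of the stretch, is a second measure. The path has a single stage.

Back to C6-C2 and O3-C5, this time beyond the transition state. 98% into the stretch of the path in which the bonds change, the electronic energy at B3LYP-D3(BJ)/def2-SVP in the gas phase stands at 12.0 kcal/mol below the complex of the two partners; C6-C2 is 1.60 Å long (bond order 0.93), O3-C5 is 1.55 Å long (0.89).

The path goes on beyond the point at 98% of that stretch: the energy there is still 6.2 kcal/mol above the minimum at the product end of the path. The calculation finds a reaction energy of -18.2 kcal/mol in electronic energy between the minima at the two ends of the path at B3LYP-D3(BJ)/def2-SVP in the gas phase.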